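Drawn out, the reactant `[H]/[N:7]=[C:8](/NN)O[CH2:4][CH2:2][CH3:5]` is a propyl chain hanging by oxygen from the carbon C8. That carbon also carries a hydrazine-type substituent and is double-bonded to N7, which holds one hydrogen. C4 is the methylene group on oxygen, C2 the middle methylene and C5 the terminal methyl group with H5. The products are `NN[C:8]1([NH2:7])O[CH2:4]1` and `[CH2:5]=[CH2:2]`. Comparing the two sides, C4-C8 forms and N7-H5 forms, while C4-C2 breaks and C5-H5 breaks. C2-C5 rises to a double bond and C8-N7 drops to a single bond. In the product C4, C8 and the oxygen make a three-membered ring. The reacting atoms N7, C8, C4, C2, C5 and H5 form a ring of six atoms at the transition state.

The forecaster reasoned that N7 is enriched by its neighbouring nitrogen and oxygen groups and should be fairly basic. It therefore expected the hydrogen transfer to have gone somewhat beyond the middle of its change at the saddle point. The forecaster thought C4 and C8 are close in the reactant because they are tied through oxygen. It expected the distance at the saddle point to correspond to a weak bond, because ring closure should need C4-C2 to be largely broken. By change in bond order, C5-H5 was expected to be further along than C4-C8. For the barrier, the forecaster argued that C4 would have to bend toward C8 through a small angle at oxygen while holding C2. It also reasoned that an unactivated methyl hydrogen would have to be delivered to N7, and it guessed a barrier in the range it thought usual for forced fragmentations.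

The energies are electronic energies at B3LYP-D3/TZVP in the gas phase, each side as the set optimised it, each molecule on its own: the energies and the saddle point come from the RGD1 data set, which assigned the saddle point to this reaction with a trained classifier and reports no path followed from it at a DFT level. Ours are the bond orders (Wiberg, IAO basis) and the IAO charges, at B3LYP-D3(BJ)/def2-SVP on the set's geometries.

The optimised saddle point shows lengths of 1.99 Å for C4-C8 and 1.15 Å for N7-H5 and 2.18 Å for C4-C2 and 1.60 Å for C5-H5 at the transition state. For the ring-closing contact, the forecast of 1.95 Å for C4-C8 is 0.04 Å shorter than the calculated value and counts as a hit. The forecast of 1.45 Å for C5-H5 is 0.15 Å shorter than the calculated value and counts as a hit.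

How far has each bond come? On the hydrogen's two bonds: C5-H5 has made 71% of its change in bond order, and N7-H5 has made 67% of its change in bond order. Around C4 the shares are these: C4-C2 has made 52% of its change in bond order, and C4-C8 has made 29% of its change in bond order. Setting hydrogen transfer against ring closure, the forecast that C5-H5 would be further along than C4-C8 at the transition state holds: at the transition state, C4-C8 is less advanced than C5-H5; by the shares of their change, 71% for C5-H5 and 29% for C4-C8. As a whole, on average the four forming and breaking bonds stand at 55% of their change in bond order, and the transition state is central.

Now the energies. The calculation finds a 96.3 kcal/mol barrier above the reactant. Regarding that height, the blind forecast of 92.0 kcal/mol for the barrier lies 4.3 kcal/mol under the calculated value. Between the two sides stands a 50.4 kcal/mol reaction energy. For the way back, the computed figure is a reverse barrier of 45.9 kcal/mol above the separate products.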